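`C[C@:1](C(F)(F)C(F)(F)F)([CH2:5][CH:6]=[CH2:2])[CH:4]=[CH2:7]>>C/[C:1](C(F)(F)C(F)(F)F)=[CH:4]\[CH2:7][CH2:2][CH:6]=[CH2:5]`

`C[C@@:1](C(=O)C(F)(F)F)([CH2:5][CH:6]=[CH2:2])[CH:4]=[CH2:7]>>C/[C:1](C(=O)C(F)(F)F)=[CH:4]\[CH2:7][CH2:2][CH:6]=[CH2:5]`

One class holds both reactions shown: taken from left to right as drawn, either one is a Cope rearrangement.

The pentafluoroethyl member and the trifluoroacetyl member share six labelled carbon atoms and one set of bond changes. On the left-hand side of each, C1 carries a methyl group, a vinyl group made up of C4 and C7, and an allyl group made up of C5, C6 and C2. On the right-hand side of each stands an open chain with the atom order C1, C4, C7, C2, C6, C5. C2-C7 forms and C5-C1 breaks. C6-C5 rises to a double bond and C1-C4 rises to a double bond, while C2-C6 drops to a single bond and C4-C7 drops to a single bond. The one group that is changed is the group on C1: pentafluoroethyl in the pentafluoroethyl member, trifluoroacetyl in the trifluoroacetyl member. A difluoromethylene carbon binds to C1 in the pentafluoroethyl member and a carbonyl carbon in the trifluoroacetyl member, and each of these carbons carries a trifluoromethyl group. On both sides the group sits directly on C1, an atom whose bonds change: C1 is an end of C5-C1 on the left-hand side and an end of C1-C4 on the right-hand side.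

The structures of reactants and products were optimised once, in the gas phase, and both media use them; which member has the lower, that is the more negative, reaction energy is said only for differences above 1.0 kcal/mol; one definition serves both members: right-hand side less left-hand side, taken between the reactant and the product, each at its lowest located minimum; the reaction energies compared are electronic ones, from the single level B3LYP-D3(BJ)/def2-SVP.

Taken in the gas phase, the reaction energy is -4.6 kcal/mol in the pentafluoroethyl member's case and -7.4 kcal/mol in the trifluoroacetyl member's: a difference of 2.8 kcal/mol, and the trifluoroacetyl member lies lower.

The pentafluoroethyl member's reaction energy in a conductor-like polarizable continuum model of toluene amounts to -4.6 kcal/mol, the trifluoroacetyl member's to -7.8 kcal/mol, so that the trifluoroacetyl member lies 3.2 kcal/mol lower.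

The difference, the trifluoroacetyl member's reaction energy less the pentafluoroethyl member's, is itself a reaction energy: that of a formal exchange, the trifluoroacetyl member's reaction run forwards and the pentafluoroethyl member's run backwards.

The step from the gas phase to the conductor-like model of toluene changes the reaction energy of the pentafluoroethyl member by 0.0 kcal/mol and that of the trifluoroacetyl member by -0.4 kcal/mol; the difference between the two changes by 0.4 kcal/mol, from -2.8 kcal/mol to -3.2 kcal/mol.

From 172 reactions of this class 218 pairs were formed and counted: this change of medium shifts a reaction energy by 0.1 kcal/mol and the difference within a pair by 0.2 kcal/mol, median sizes; in eight pairs out of ten the difference changes by at most 0.4 kcal/mol; for the 157 pairs that can be ranked in the gas phase, the ranking in the conductor-like model of toluene is the same in 153, reversed in none and too close to call in 4; this pair was itself counted.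

On a further pair from this class, the difference in the conductor-like model of toluene can be put equal to the one in the gas phase, a rule that is off by 0.4 kcal/mol or less eight times out of ten; the lower member stays the lower in 153 of 157 pairs that can be ranked; for a single reaction energy the median shift, 0.1 kcal/mol, is not above the 0.2 kcal/mol by which a difference changes; the accuracy of the continuum model is not what these counts test.

This pair's own difference changes by 0.4 kcal/mol between the two settings, within the rule's 0.4 kcal/mol; the trifluoroacetyl member stays the lower member, in the gas phase and in the conductor-like model of toluene.

How often such an estimate holds was counted on some computed cases of the class; for further cases it may hold less often.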